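`COc1cccc[c:7]1[O:1][C:4](SC)=[S:2]>>COc1cccc[c:7]1[S:2][C:4](SC)=[O:1]`

`CS[C:4](=[S:2])[O:1][c:7]1ccccc1-c1ccc(F)cc1>>CS[C:4]([S:2][c:7]1ccccc1-c1ccc(F)cc1)=[O:1]`

One class holds both reactions shown: taken from left to right as drawn, either one is a 1,3 shift of an aryl group from oxygen to sulfur in O-aryl thiono compounds.

Both reactions share a benzene ring with its ring carbon C7, and a carbon C4 that carries a methylthio group on both sides of the arrow. On the left-hand side of the methoxy member and of the 4-fluorophenyl member alike, O1 links C7 to C4, and S2 is a terminal atom doubly bonded to C4. On the right-hand side of each, S2 is the link between C7 and C4, and O1 is the terminal atom doubly bonded to C4. The right-hand side has the C7-S2 bond, which is absent on the left-hand side, and the C7-O1 bond is gone. O1-C4 rises to a double bond, and C4-S2 drops to a single bond. These changes are the same in both members.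

The one group that is changed stands on the ring carbon next to C7. In the methoxy member it is a methoxy group, attached to that ring carbon through its oxygen. In the 4-fluorophenyl member it is a 4-fluorophenyl group, attached through a carbon of its own ring. On neither side does this group stand on an atom whose bonds change: it is a neighbour of C7, two bonds from O1 on the left-hand side and two bonds from S2 on the right-hand side.

Lower means more negative or less positive, and a lower member is named only where the two differ by more than 1.0 kcal/mol; neither the level nor the medium changes: each number is a reaction energy at B3LYP-D3(BJ)/def2-SVP in the gas phase; either member's reaction energy is a difference between the reactant and the product, each at its lowest located minimum: right-hand side less left-hand side; neither kind of energy has structures of its own: structures and harmonic frequencies are those of B3LYP-D3(BJ)/def2-SVP; the zero-point-corrected energy of a molecule is its electronic energy together with what its harmonic vibrations hold at absolute zero.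

The methoxy member's reaction energy in electronic energy amounts to -14.3 kcal/mol, the 4-fluorophenyl member's to -12.6 kcal/mol; the difference comes to 1.7 kcal/mol, and the lower value belongs to the methoxy member.

In the zero-point-corrected energy the methoxy member shows a reaction energy of -14.8 kcal/mol, the 4-fluorophenyl member one of -13.1 kcal/mol; the methoxy member's reaction energy is the lower of the two, by 1.7 kcal/mol.

On paper, the 4-fluorophenyl member's reaction forwards and the methoxy member's backwards add up to an exchange, whose energy is the 4-fluorophenyl member's reaction energy less the methoxy member's.

On going from electronic energy to the zero-point-corrected energy the reaction energy of the methoxy member shifts by -0.5 kcal/mol, the one of the 4-fluorophenyl member by -0.5 kcal/mol; the difference is +1.7 kcal/mol both times: unchanged to the tenth.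

For 160 counted pairs from 145 reactions of the class, this change of the kind of energy shifts a reaction energy by 0.6 kcal/mol and the difference within a pair by 0.1 kcal/mol, median sizes; in eight pairs out of ten the difference changes by at most 0.1 kcal/mol; of 60 pairs with a lower member in electronic energy, that member is still the lower in the zero-point-corrected energy in 57, the other one in none, and the call is too close in 3; this pair was itself counted for the class.

For one more pair from the class, no correction is applied: the difference in electronic energy is taken over in the zero-point-corrected energy, and eight times out of ten that misses by 0.1 kcal/mol or less; the lower member stays the lower in 57 of 60 pairs that can be ranked; for a single reaction energy the median shift is 0.6 kcal/mol: at least twice a difference's 0.1 kcal/mol; whether the harmonic treatment is right in itself, these counts do not say.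

The rule holds exactly here: the difference is the same to the tenth at both settings; the ranking is the same both times: the methoxy member lies lower in electronic energy and in the zero-point-corrected energy.

How often such an estimate holds was counted on some computed cases of the class; for further cases it may hold less often.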